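Methyl member: `C[CH:5]=[C:4]=O.Fc1ccc([CH:1]=[O:2])cc1>>C[C@@H:5]1[C:4](=O)[O:2][C@H:1]1c1ccc(F)cc1`

Bromo member: `O=[C:4]=[CH:5]Br.Fc1ccc([CH:1]=[O:2])cc1>>O=[C:4]1[C@H:5](Br)[C@@H:1](c2ccc(F)cc2)[O:2]1`

The pair shown is made of two reactions of a single class: from left to right as drawn, a [2+2] cycloaddition of a ketene with a carbonyl compound to a beta-lactone each time.

One change separates the two drawings: the group on C5 is a methyl group in the methyl member and a bromine atom in the bromo member. Left-hand side, each member: two separate molecules, a ketene carrying that group and para-fluorobenzaldehyde. In the ketene, C5 is double-bonded to C4. In the aldehyde, C1 is double-bonded to O2. Right-hand side, each member: one molecule, a beta-lactone with a four-membered ring. Going round that ring, the atoms are C1, O2, C4 and C5. Two bonds are new on the right-hand side of both members: C5-C1 forms and C4-O2 forms. Meanwhile, C5-C4 drops to a single bond, and C1-O2 drops to a single bond. Now the position of the changed group. It sits directly on C5 on both sides, so it stands on an atom whose bonds change. On the left-hand side, C5 is the end carbon of the ketene, and C4 is its one neighbour in the reacting chain. On the right-hand side, C5 is the ring carbon between C4 and C1.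

The reaction energies compared come from the single level B3LYP-D3(BJ)/def2-SVP, for the gas phase; right-hand side less left-hand side, taken between the separate, relaxed molecules of the two sides: that is either member's reaction energy; the structures of reactants and products were optimised once, at B3LYP-D3(BJ)/def2-SVP, and their harmonic frequencies come from that level too; lower means more negative or less positive, and a lower member is named only where the two differ by more than 1.0 kcal/mol; each free energy is that of ideal gases at 1 atm and 298.15 K; both reactions join two molecules into one; the entropy lost with the free motion of two molecules enters only the free energy, with a plus sign.

Taken in electronic energy, the reaction energy is -28.9 kcal/mol in the methyl member's case and -30.9 kcal/mol in the bromo member's; the two differ by 2.0 kcal/mol, with the bromo member the lower.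

The methyl member has a reaction energy of -11.9 kcal/mol in free energy, the bromo member one of -14.1 kcal/mol, so that the bromo member lies 2.2 kcal/mol lower.

Run the bromo member's reaction forwards and the methyl member's backwards, on paper: the energy of that exchange is the bromo member's reaction energy less the methyl member's.

From electronic energy to free energy, +17.0 kcal/mol is the shift of the methyl member's reaction energy and +16.8 kcal/mol that of the bromo member's; the difference was -2.0 kcal/mol and becomes -2.2 kcal/mol: a change of 0.2 kcal/mol.

For 461 pairs from 357 reactions of the class, the median sizes are 18.1 kcal/mol for the shift of a reaction energy and 0.3 kcal/mol for the change of a difference; in eight pairs out of ten the change stays at 0.7 kcal/mol or less; ranking is possible in electronic energy for 393 pairs: in free energy the ranking comes out the same in 378, opposite in none, too close to call in 15; that count includes this pair.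

If a further pair from the class is to be judged, estimate the difference in free energy by the one in electronic energy; eight times out of ten the two lie within 0.7 kcal/mol; of the 393 ranked pairs the ranking survives in 378; single reaction energies are shifted at least twice as much, 18.1 kcal/mol against 0.3 kcal/mol in the median; whether the harmonic treatment is right in itself, these counts do not say.

Held against that rule, this pair's difference changes by 0.2 kcal/mol, within the rule's 0.7 kcal/mol; and the bromo member keeps the lower reaction energy from electronic energy to free energy.

How often such an estimate holds was counted on some computed cases of the class; for further cases it may hold less often.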